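What sits on the reacting atoms, and what can be read from the drawing alone? The diene `[CH2:1]=[CH:2][C:3](=[CH2:5])Br` has a bromine on C3, and its two ends are C1 and C5. The aldehyde `[O:4]=[CH:9]CCc1ccccc1` of the benzyl member carries a two-carbon chain ending in a phenyl ring on its carbonyl carbon C9. The aldehyde `[O:4]=[CH:9]CF` of the fluoro member carries a single carbon with a fluorine on C9. The reaction of the benzyl member is drawn as `Br[C:3]([CH:2]=[CH2:1])=[CH2:5].c1ccc(CC[CH:9]=[O:4])cc1>>Br[C:3]1=[CH:2][CH2:1][O:4][C@H:9](CCc2ccccc2)[CH2:5]1`, and the fluoro member has the same diene and the same labels. C5-C9 forms and C1-O4 forms, and a ring of six atoms closes. As drawn, C2-C1, C5-C3 and C9-O4 each drop to a single bond, while C3-C2 rises to a double bond. The group that was changed therefore stands on C9, an atom that gains a bond, and the fluorine sits on the carbon next to it.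

A drawing gives no energy, only an expectation. The forecaster reasoned that how electron-poor the carbonyl is would mainly drive the reaction. From the structures one would expect the inductive pull of the fluorine to make C9 more electrophilic and to lower the barrier. The forecaster thought that the chain with its distant phenyl ring would leave the aldehyde less reactive. The forecaster expected the fluoro member to have the lower barrier, and it also guessed how wide the gap would be.

The level is ωB97M-V/def2-TZVP//B3LYP-D3(BJ)/def2-SVP in the gas phase, the energies are given in electronic energy and a barrier is counted from the separated molecules, unless something else is named. The members are compared by their exo transition states, and the endo ones are left out. The blind forecast that the fluoro member would have the lower barrier holds: the barrier in electronic energy above the separated molecules at ωB97M-V/def2-TZVP//B3LYP-D3(BJ)/def2-SVP in the gas phase for the benzyl member, 26.9 kcal/mol, is higher than that for the fluoro member, 23.0 kcal/mol. On the size of the gap, the blind forecast of 2.0 kcal/mol for the gap by which the fluoro member would lie below the other, both barriers taken in electronic energy above the separated molecules at ωB97M-V/def2-TZVP//B3LYP-D3(BJ)/def2-SVP in the gas phase, came out 1.9 kcal/mol too small, which counts as a hit. As a single figure for the pair, the barrier in electronic energy above the separated molecules at ωB97M-V/def2-TZVP//B3LYP-D3(BJ)/def2-SVP in the gas phase of the fluoro member lies 3.9 kcal/mol below that of the benzyl member.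

A gap in barriers leaves open what each transition state looks like. The atom to look at is C9, which carries the changed group, and its charge is the thing to know. By bond order is meant the Wiberg bond order in the IAO basis, by charge the IAO charge, at B3LYP-D3(BJ)/def2-SVP. The charge on C9 at the transition state of the fluoro member, 0.15 e, is more negative than that at the transition state of the benzyl member, 0.18 e.

That is one atom. What of the two bonds that form, C5-C9 at the carbonyl carbon and C1-O4 at its oxygen, and what of the charges on C5, C1 and O4? The two members are about the same in the share of its change in bond order that C5-C9 has made, the share of its change in bond order that C1-O4 has made, the charge on C5, the charge on C1 and the charge on O4, all at the transition state.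

Where does each reaction end? The benzyl member comes to a reaction energy of -30.0 kcal/mol in electronic energy between the separate, relaxed molecules of the two sides at ωB97M-V/def2-TZVP//B3LYP-D3(BJ)/def2-SVP in the gas phase for the benzyl member. The fluoro member comes to a reaction energy of -31.0 kcal/mol in electronic energy between the separate, relaxed molecules of the two sides at ωB97M-V/def2-TZVP//B3LYP-D3(BJ)/def2-SVP in the gas phase for the fluoro member.

And what of the same two barriers at the level of the geometries? The barrier in electronic energy above the separated molecules at B3LYP-D3(BJ)/def2-SVP in the gas phase for the benzyl member, 21.2 kcal/mol, is higher than that for the fluoro member, 17.0 kcal/mol.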